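On seeing `CC(C)C[C:8](=[O:3])[CH:10]=[C:4]=[O:5].CO[C:1]#[CH:9]>>CO[c:1]1[o:3][c:8](CC(C)C)[cH:10][c:4](=[O:5])[cH:9]1`, the forecaster thought that the four-atom chain running from O3 through C8 and C10 to C4 would close a ring with the alkyne. The step drawn here, read from left to right, is a [4+2] cycloaddition of an alpha-oxoketene with an alkyne to a 4H-pyran-4-one. Partner A is `CC(C)C[C:8](=[O:3])[CH:10]=[C:4]=[O:5]`, which bears O3, C4, O5, C8 and C10, and partner B is `[CH:9]#[C:1]OC`, which bears C1 and C9. The drawn product is a six-membered ring with one oxygen in it and a carbonyl group on it. Two bonds form, O3-C1 and C4-C9. The methoxy group stands on C1, and C9 is the terminal carbon of the alkyne. O3 is the ketone oxygen of partner A, and O5 stays on C4 outside the ring.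

The forecaster judged C4 to be the most electrophilic site of partner A. It reasoned that the methoxy group would push electron density into the triple bond and make C9 nucleophilic. The forecaster concluded that C9 should attack C4 at first contact and that O3-C1 should form subsequently. The transition state should then have C4-C9 partly formed, with O3 and C1 still some way apart. The forecaster argued that the product would gain strong stabilisation from conjugation and that the step would release much energy. The transition state should therefore lie early. The forecaster assumed that partner A would pay no conformational penalty and that entropy would already be paid in the complex of the two partners. It expected the methoxy group to lower the barrier further.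

The optimised transition state has a single imaginary frequency of 253i cm-1. How far apart do the reacting atoms stand there? Between the two carbons the structure has a C4-C9 distance of 2.11 Å at the transition state, and the forecast of 2.10 Å for C4-C9 is 0.01 Å shorter than the calculated value and counts as a hit. On the oxygen side the saddle point has an O3-C1 distance of 2.63 Å, and the forecast of 2.70 Å for O3-C1 is 0.07 Å longer than the calculated value and counts as a hit. The path ends with an O3-C1 distance of 1.35 Å at the product end of the path and a C4-C9 distance of 1.46 Å.

What do the bond orders add at the saddle point? The charges are IAO charges and the bond orders are of Wiberg's kind, in the IAO basis, at B3LYP-D3(BJ)/def2-SVP. The bond order of O3-C1 at the transition state, 0.03, is smaller than that of C4-C9, 0.30. C4-C9 has covered 27% of the way to its product bond order at the transition state, and O3-C1 has covered 3% of the way to its product bond order. The chain of partner A has to reorganise as well: O3-C8 drops to a single bond, C8-C10 rises to a double bond and C10-C4 drops to a single bond. The transition state has an O3-C8 bond order of 1.67, a C8-C10 bond order of 1.17 and a C10-C4 bond order of 1.48. The triple bond C1-C9 of the alkyne becomes a double bond in the drawn product. At the saddle point the calculation has a C1-C9 bond order of 2.40 at the transition state. On average the two forming bonds stand at 15% of their change in bond order. On the place of the saddle point along the path, the blind forecast that the transition state would be early holds: the saddle point is early.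

Turning to energies, unless something else is named, an energy here is a free energy (low modes after Grimme, 1 M) at ωB97M-V/def2-TZVP on geometries from B3LYP-D3(BJ)/def2-SVP in the gas phase, and a barrier is counted from the complex of the two partners. The whole step comes with a reaction energy of -57.3 kcal/mol in free energy (low modes after Grimme, 1 M) between the minima at the two ends of the path at ωB97M-V/def2-TZVP//B3LYP-D3(BJ)/def2-SVP in the gas phase. Two orbital pairings are open between the partners. The gap from the HOMO of partner A to the LUMO of partner B at B3LYP-D3(BJ)/def2-SVP, 8.3 eV, is larger than the gap from the HOMO of partner B to the LUMO of partner A at B3LYP-D3(BJ)/def2-SVP, 5.0 eV. Reaching the saddle point costs each partner energy: the electronic distortion energy of partner B at B3LYP-D3(BJ)/def2-SVP in the gas phase, 5.4 kcal/mol, is smaller than that of partner A, 16.6 kcal/mol. The 16.6 kcal/mol of electronic energy to distort partner A, the 5.4 kcal/mol of electronic energy to distort partner B and the electronic interaction energy of -18.6 kcal/mol between them add up to the barrier of 3.4 kcal/mol in electronic energy above the separated molecules at B3LYP-D3(BJ)/def2-SVP in the gas phase. For the step itself, the calculation finds a 16.7 kcal/mol barrier in free energy (low modes after Grimme, 1 M) above the complex of the two partners at ωB97M-V/def2-TZVP//B3LYP-D3(BJ)/def2-SVP in the gas phase. The blind forecast of 14.0 kcal/mol for the barrier in free energy (low modes after Grimme, 1 M) above the complex of the two partners at ωB97M-V/def2-TZVP//B3LYP-D3(BJ)/def2-SVP in the gas phase lies 2.7 kcal/mol under the calculated value.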